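The forecaster had in front of it only the drawn structures, the list of bonds that change, and the question to be answered. It had no energy, no distance and no picture of the saddle point. What the drawings show is this reaction: `O=[C:1]=[CH:7][CH:9]=[CH2:6]>>O=[C:1]1[CH:7]2[CH2:6][CH:9]12`. The starting material `[CH2:6]=[CH:9][CH:7]=[C:1]=O` is an open chain of four carbons with an oxygen at one end. The product `O=[C:1]1[CH:7]2[CH2:6][CH:9]12` has two three-membered rings that share the C7-C9 edge, with the carbonyl carbon C1 in one ring and the methylene carbon C6 in the other. Two bonds are needed for that: C7-C6 forms and C9-C1 forms. No atom leaves the molecule. In the drawings C7-C1 drops to a single bond, and C9-C6 drops to a single bond as well.

From these structures the forecaster reasoned that two pi bonds and the conjugation of the chain would be traded for two sigma bonds in very small rings. It expected the product to lie well above the starting material. The forecaster concluded that the transition state should therefore be late, with both new bonds already short. The forecaster argued that the two bonds would have to close crosswise over the chain, and that the chain would have to twist to allow it. To the forecaster this was an unfavourable way for the orbitals to meet, so a high barrier was expected. The forecaster thought that C1 would take up the approach of C9 easily, with the carbonyl oxygen expected to accept some charge. It reasoned that C6 would have no such help. The forecaster guessed accordingly that C9-C1 would be the shorter of the two partial bonds at the saddle point.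

Now to the geometry that the calculation finds. The reacting atoms form a ring of four at the saddle point, and the calculation gives 2.12 Å for C7-C6 and 1.66 Å for C9-C1 at the transition state. For reference, the calculation puts C7-C6 at 1.50 Å at the product end of the path and C9-C1 at 1.46 Å. The motion over the saddle point has a single imaginary frequency of 729i cm-1.

Distances are one view of the two new bonds, and bond orders are another. A word on terms: by bond order is meant the Wiberg bond order in the IAO basis, by charge the IAO charge, at B3LYP-D3(BJ)/def2-SVP. According to the calculation, the bond order of C9-C1 at the transition state, 0.65, is larger than that of C7-C6, 0.44. Counted against the finished product, C7-C6 has covered 43% of the way to its product bond order at the transition state, and C9-C1 has covered 63% of the way to its product bond order. On average, the two forming bonds have made 53% of their change in bond order on average. The calculation also gives a synchronicity of 0.81 at the transition state, and along the path the bonds change in one stage.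

What does the closure cost? On the convention for the energies: what follows is electronic energy at ωB97M-V/def2-TZVP on geometries from B3LYP-D3(BJ)/def2-SVP in the gas phase wherever nothing else is named, with each barrier counted from the minimum at the reactant end of the path. The calculation gives a 65.9 kcal/mol barrier in electronic energy above the minimum at the reactant end of the path at ωB97M-V/def2-TZVP//B3LYP-D3(BJ)/def2-SVP in the gas phase. For the whole step it gives a reaction energy of 22.2 kcal/mol in electronic energy between the minima at the two ends of the path at ωB97M-V/def2-TZVP//B3LYP-D3(BJ)/def2-SVP in the gas phase.

That leaves the four guesses, taken one at a time. On the bond from the methylene end: the blind forecast of 1.95 Å for C7-C6 at the transition state came out 0.17 Å too short. On the bond to the carbonyl carbon: the forecast of 1.85 Å for C9-C1 came out 0.19 Å too long. On where the saddle point lies along the path: the blind forecast that the transition state would be late does not hold: the saddle point is central. On the height of the climb: the blind forecast of 54.0 kcal/mol for the barrier in electronic energy above the minimum at the reactant end of the path at ωB97M-V/def2-TZVP//B3LYP-D3(BJ)/def2-SVP in the gas phase came out 11.9 kcal/mol too low.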